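`CCCc1c([C:2](CCC)=[O:7])nnc2nccn12.[FeH2:1]<-1<-2(<-[P:3](CC[NH:9]1CC[P:5]2(C)C)(C)C)<-[C-]#[O+]`

A: Which groups sit on Fe1 in this step? `CCCc1c([C:2](CCC)=[O:7])nnc2nccn12.[FeH2:1]<-1<-2(<-[P:3](CC[NH:9]1CC[P:5]2(C)C)(C)C)<-[C-]#[O+]>>CCCc1c([C@H:2](CCC)[O-:7])nnc2nccn12.[FeH+:1]<-1<-2(<-[P:5](CC[NH:9]1CC[P:3]2(C)C)(C)C)<-[C-]#[O+]`

B: The ligands of Fe1 at the start include carbon monoxide and an amine pincer with two dimethylphosphino arms. The hydrides H1a and H1b complete the set on Fe1, and N9 and the phosphorus atoms P3 and P5 belong to the pincer. The partner is a ketone: C2 carries O7, a propyl chain and a fused ring system rich in nitrogen, and that ring system has a propyl chain of its own.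

A: How do the partners stand at the start?

B: At the start the two drawn molecules make up a single complex. OrbMol v2 (a neural network potential) yielded both geometries and energies.

A: What happens to H1a?

B: As the drawing has it, C2-H1a forms while Fe1-H1a breaks. The change drawn is a hydride transfer from iron to a carbonyl carbon, which gives an ion pair. The complex was taken as a singlet throughout.

A: The forecaster had the structures, the type of step, the method and a remark on the start, but no number. The forecaster took H1a to be weakly held and strongly hydridic, pushed by H1b across the iron and by the electron-rich phosphino arms and the neutral amine. Carbon monoxide, it judged, withdrew only mildly from the metal, which is probably mistaken, as that ligand is a strong π acceptor. The small arms seemed to leave the way to the hydride open, despite the propyl chains beside C2. It saw the ketone as activated by the electron-poor ring, which could help carry the growing negative charge, and it pictured H9 holding O7 from the start and tightening that hold as O7 became an alkoxide. It judged the step to be an outer-sphere transfer with no prior loss of a ligand. Separating charge in the gas phase looked costly, yet a tight ion pair promised to repay part of the cost, and the forecaster settled on a mildly uphill step. It then reasoned that a very reactive hydride meant a low barrier, and that an uphill step meant a saddle point somewhat late but still fairly central.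

A: What does the climb cost?

B: OrbMol v2 was fitted to ωB97M-V/def2-TZVPD; a small network taught at that level on like steps corrected the electronic energies. Electronic energies contain no zero-point energy, while a hydrogen moves in this step. The measure is gas-phase electronic energy, from the first minimum. The step takes a climb of 5.3 kcal/mol to the saddle point. The start is one located arrangement of the partners, in one conformer, which need not be the lowest. On the barrier the forecaster gave 9.0 kcal/mol, which is 3.7 kcal/mol too high.

A: Where does the end lie?

B: The second minimum sits 2.7 kcal/mol below the first. The step also carries a return barrier of 8.0 kcal/mol. The guess for end minus start, 4.0 kcal/mol, lay 6.7 kcal/mol too high.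

A: Where is H1a in the transition structure?

B: At the saddle point C2-H1a comes to 1.67 Å, and Fe1-H1a is 1.66 Å at the saddle. On C2-H1a at the saddle point the forecaster offered 1.68 Å, which is 0.01 Å too long. For Fe1-H1a at the transition state the guess came to 1.63 Å, 0.03 Å too short.

A: What do O7 and H9 do meanwhile?

B: At the transition state O7···H9 reads 1.79 Å, and N9-H9 is 1.03 Å at the transition state. At the transition state O7-C2 stands at 1.25 Å.

A: And the other atoms on the iron?

B: Fe1-H1b reads 1.54 Å at the saddle point, and Fe1-N9 comes to 2.07 Å in the transition state. Fe1-P3 reads 2.18 Å at the saddle point, and at the saddle point Fe1-P5 is 2.18 Å. No bond lengths are given for the start and the end, as too few were checked.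

A: What is left around O7 once H1a has moved?

B: The drawing puts the negative charge on O7 and the positive charge on Fe1, with C2 now bearing the former H1a. At the end H9 is still on N9 and holds O7, and the two ions lie together as a pair. At the end H1a still bridges to Fe1, a contact that is not drawn.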